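In `CS[C@@H]1C[C@@H:2]2[CH:8]=[CH:9][C@H:3]1[N:7]=[N:4]2>>CS[C@@H]1C[CH:2]=[CH:8][CH:9]=[CH:3]1.[N:4]#[N:7]`, the methylthio group stands next to a reacting atom and on none: its sulfur is bound to an unlabelled ring carbon, and that carbon is bound to C3. C2 has an unlabelled methylene carbon as a neighbour, and this methylene carbon is bound to the sulfur-bearing carbon. These two carbons make one link between C2 and C3, which each carry one hydrogen and are drawn as stereocentres. Two further links join C2 and C3 in the reactant, a single neutral molecule: one runs through C8 and C9, which share a carbon-carbon double bond, and one runs through N4 and N7, which share a nitrogen-nitrogen double bond. C2-N4 breaks and N7-C3 breaks, and the two nitrogen atoms leave as dinitrogen, in which N4-N7 rises to a triple bond. C2-C8 rises to a double bond, C3-C9 rises to a double bond, and C9-C8 drops to a single bond. The carbon product is a six-membered ring carrying two new double bonds. C2 and C3 now bear no nitrogen.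

37 reactions that we have computed ourselves make up a card (a summary in numbers, counted over reactions of one class) of this reaction's class: each is, as drawn, a retro-Diels-Alder loss of dinitrogen from the bridged adduct of an azine and an alkene or allene; without exception they start from the adduct of 3-methyl-1,2,4,5-tetrazine, pyridazine or a 1,2,4-triazine, and ethene, a monosubstituted alkene, an (E)-1,2-disubstituted alkene, a 1,1-disubstituted alkene or a cyclopropene; each holds 9 to 12 non-hydrogen atoms in all. Measured from the minimum at the reactant end of the path, every barrier here is an electronic energy at ωB97M-V/def2-TZVP//B3LYP-D3(BJ)/def2-SVP in the gas phase. With 10.0 kcal/mol as their median, eight of ten of the card's barriers fall between 8.8 kcal/mol and 11.4 kcal/mol. Tried on its own members, each left out in turn, the median of the others misses the calculated barrier by 0.8 kcal/mol on the mean; 92% of these estimates lie within two kcal/mol. Made without this reaction, the estimate is 10.0 kcal/mol. This reaction's barrier from the calculation itself is 8.6 kcal/mol. The range of eight in ten of the card's barriers has this one under its lower end. The estimate stands 1.4 kcal/mol too high, which is larger than the 0.8 kcal/mol that the card errs by on the mean. For the two breaking bonds the card keeps two counts: one of the shorter and one of the longer in each reaction; at the saddle point, eight of ten of the card's reactions show the shorter breaking bond (C2-N4 here) at 1.79 Å to 1.82 Å; estimate 1.81 Å, calculation 1.79 Å; eight of ten of the card's reactions show the longer breaking bond (N7-C3 here) at 1.81 Å to 1.84 Å; estimate 1.83 Å, calculation 1.82 Å.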